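In `C[CH:2]=[N+:8]=[N-:5].CCOC(=O)C[C:3]#[CH:4]>>CCOC(=O)C[C:3]1=[CH:4][N:5]=[N:8][C@@H:2]1C`, a methyl group and one hydrogen sit on C2 of the diazo partner, and its neighbour N8 is the central nitrogen of the chain that ends in N5. On the alkyne, C3 carries a methylene group that bears the ester group, and C4 carries only hydrogen. As drawn, from left to right, this step is a 1,3-dipolar cycloaddition of a diazo compound to an alkyne. C2-C3 and N5-C4 are the two bonds that form. C2-N8 drops to a single bond, and C3-C4, a triple bond in the alkyne, is a double bond in the product. The product has a ring of five atoms, with C2 as its one saturated ring carbon.

The forecaster reasoned that the alkyne lacked activation by conjugation because the ester group lay one carbon away from the triple bond. The methyl group on C2 was expected to help slightly by raising the nucleophilic orbital of the dipole. The forecaster judged that these two effects would set the height of the barrier. The forecaster reasoned that the step would trade a carbon-carbon pi bond and part of the cumulated dipole for two new bonds. It expected a downhill step that would be limited by the interruption of the ring at the saturated carbon C2.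

How high is the barrier? Unless something else is named, an energy here is an electronic energy at ωB97M-V/def2-TZVP on geometries from B3LYP-D3(BJ)/def2-SVP in the gas phase and a barrier is counted from the separated molecules. The calculation places the saddle point at a barrier of 14.7 kcal/mol at ωB97M-V/def2-TZVP//B3LYP-D3(BJ)/def2-SVP in the gas phase, in electronic energy, above the separated molecules. The blind forecast of 17.0 kcal/mol for the barrier in electronic energy above the separated molecules at ωB97M-V/def2-TZVP//B3LYP-D3(BJ)/def2-SVP in the gas phase was 2.3 kcal/mol too high.

From which other point can the climb be counted? The second starting point is the complex of the two partners, the minimum at the reactant end of the path. From there the calculation finds a barrier of 20.2 kcal/mol at ωB97M-V/def2-TZVP//B3LYP-D3(BJ)/def2-SVP in the gas phase, in electronic energy, above the complex of the two partners. The gap between the two zeros is a quantity of its own. Counted from the complex of the two partners the barrier in electronic energy at B3LYP-D3(BJ)/def2-SVP in the gas phase is 7.6 kcal/mol higher than counted from the separated molecules. One caution: in a basis of this size each partner borrows the other's basis functions once the two are close, which lowers the complex and the transition state by a few kcal/mol against the separated molecules (basis-set superposition).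

The next comparison keeps the structures fixed while the method changes. Keeping the structures of the saddle point and of the minima on both sides as B3LYP-D3(BJ)/def2-SVP gave them, the barrier in electronic energy above the separated molecules in the gas phase is 10.9 kcal/mol at B3LYP-D3(BJ)/def2-SVP, 9.5 kcal/mol at B3LYP-D3(BJ)/6-31G(d), 14.9 kcal/mol at ωB97X-D/6-311+G(d,p) and 14.7 kcal/mol at ωB97M-V/def2-TZVP. Two shifts belong beside these values. With B3LYP-D3(BJ)/def2-SVP as the reference, B3LYP-D3(BJ)/6-31G(d)//B3LYP-D3(BJ)/def2-SVP gives a barrier, counted from the separated molecules, that is 1.4 kcal/mol lower, in electronic energy in the gas phase. With B3LYP-D3(BJ)/def2-SVP as the reference, ωB97X-D/6-311+G(d,p)//B3LYP-D3(BJ)/def2-SVP gives a barrier, counted from the separated molecules, that is 4.0 kcal/mol higher, in electronic energy in the gas phase.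

Where does the step lead? The path ends with a reaction energy of -54.3 kcal/mol at ωB97M-V/def2-TZVP//B3LYP-D3(BJ)/def2-SVP in the gas phase, in electronic energy, between the minima at the two ends of the path. The calculation also gives a reaction energy of -50.1 kcal/mol at B3LYP-D3(BJ)/def2-SVP in the gas phase, in electronic energy, between the minima at the two ends of the path. The separate molecules show a reaction energy of -61.0 kcal/mol at ωB97M-V/def2-TZVP//B3LYP-D3(BJ)/def2-SVP in the gas phase, in electronic energy, between the separate, relaxed molecules of the two sides. The blind forecast of -35.0 kcal/mol for the reaction energy in electronic energy between the separate, relaxed molecules of the two sides at ωB97M-V/def2-TZVP//B3LYP-D3(BJ)/def2-SVP in the gas phase was 26.0 kcal/mol too high.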